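Question: for the addition of `[CH2-:1]/[N+:3](C)=[CH:5]\C#N` to `C[C:4]#[C:2]SC`, describe how the bonds change along the computed reaction path and how high the barrier is.

Two bonds have to be made, C5-C4 and C1-C2, and none of the drawn bonds is cut outright. The labelled reaction is `C/[N+:3]([CH2-:1])=[CH:5]/C#N.CS[C:2]#[C:4]C>>CS[C:2]1=[C:4](C)[C@@H:5](C#N)[N:3](C)[CH2:1]1`. In the ylide `C/[N+:3]([CH2-:1])=[CH:5]/C#N`, the nitrogen N3 carries the formal positive charge and a methyl group. On one side it holds the methylene carbon C1, which bears the formal negative charge. On the other side it holds C5, the carbon with the cyano group. In the alkyne `CS[C:2]#[C:4]C`, C2 carries the methylsulfanyl group and C4 carries a methyl group. C1 joins C2 and C5 joins C4, so the atoms C1, C2, C4, C5 and N3 end up in the five-membered ring of `CS[C:2]1=[C:4](C)[C@@H:5](C#N)[N:3](C)[CH2:1]1`. The triple bond C4-C2 drops to a double bond inside that ring, and the double bond N3-C5 drops to a single bond.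

Three things are open. Where on the path does the transition state lie? How far has each of the two new bonds come there? How high is the climb?

Two conventions come before any value. On the bonding measures, bond orders are Wiberg bond orders in the IAO basis and charges are IAO charges. On the energies, what follows is electronic energy at B3LYP-D3(BJ)/def2-SVP in the gas phase wherever nothing else is named, with each barrier counted from the complex of the two partners.

The path is followed from the reactant end, and the things to look at are the two gaps between the partners, from C5 to C4 and from C1 to C2. In the calculation, 3% into the stretch of the path in which the bonds change, the electronic energy at B3LYP-D3(BJ)/def2-SVP in the gas phase stands at 5.4 kcal/mol above the complex of the two partners; C5-C4 is 2.83 Å long (bond order 0.06), C1-C2 is 2.72 Å long (0.07).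

Next comes the top of the profile. Where is it? On the computed path the transition state comes at 31% of the stretch of the path in which the bonds change, and judged by how far the bond changes have come, the transition state is early. The same two gaps are the thing to read at this place: 31% into the stretch of the path in which the bonds change, the electronic energy at B3LYP-D3(BJ)/def2-SVP in the gas phase stands at 8.7 kcal/mol above the complex of the two partners; C5-C4 is 2.51 Å long (bond order 0.20), C1-C2 is 2.36 Å long (0.24). How do the two new bonds compare here? By their bond orders, C1-C2 and C5-C4 are about equally far along at the transition state.

Does the ring close in separate phases? According to the computed bond orders, along the path the bonds change in one stage. The midpoints of the two new bonds are located as follows: C1-C2 reaches half of its change at 50% of the stretch of the path in which the bonds change, and C5-C4 reaches half of its change at 55% of that stretch.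

The height of the climb is the third question. The optimised saddle point gives an 8.7 kcal/mol barrier in electronic energy above the complex of the two partners at B3LYP-D3(BJ)/def2-SVP in the gas phase. A single-point energy on the same geometries gives an 8.7 kcal/mol barrier in electronic energy above the complex of the two partners at ωB97M-V/def2-TZVP//B3LYP-D3(BJ)/def2-SVP in the gas phase.

What remains is the product end, where C5-C4 and C1-C2 are to be read as ring bonds beside the energy of the closing ring. There, 97% into the stretch of the path in which the bonds change, the electronic energy at B3LYP-D3(BJ)/def2-SVP in the gas phase stands at 45.7 kcal/mol below the complex of the two partners; C5-C4 is 1.63 Å long (bond order 0.90), C1-C2 is 1.57 Å long (0.96).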